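`COC(=O)c1ccc(/[CH:5]=[CH:2]/[CH2:9][SiH3:6])cc1`

A: Start with the three-carbon chain on the benzene ring: it runs from C5 through C2 to C9. C5 is bonded directly to the ring, and the ring carries a methyl ester group opposite the chain.

B: And the other end of the chain?

A: C9 is a methylene carbon, and it bears the silyl group through Si6, a silicon with three hydrogens on it. C5 and C2 each carry one hydrogen and share the double bond, drawn trans.

B: So the silyl group stands on the carbon next to C2, and the aryl ring stands on the other alkene carbon, C5. What happens to them?

A: Here is the reaction as drawn: `COC(=O)c1ccc(/[CH:5]=[CH:2]/[CH2:9][SiH3:6])cc1>>COC(=O)c1ccc([C@H:5]([CH:2]=[CH2:9])[SiH3:6])cc1`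

B: Compare the two sides. Where has Si6 gone?

A: To C5. On the right, C5 carries a hydrogen, the aryl ring, Si6 and the vinyl group made of C2 and C9. Four different groups meet there, and C5 is drawn as a stereocentre. C9 is now the terminal methylene of that vinyl group.

B: Which bonds change, then?

A: Si6-C5 forms and Si6-C9 breaks. C2-C5 drops to a single bond, and C9-C2 rises to a double bond.

B: Does any hydrogen change its place?

A: No. C5 and C2 keep one hydrogen each, C9 keeps two, and silicon keeps three. The ester group and the ring stand unchanged on both sides, so the product is an isomer of the reactant. Silicon has one bond to carbon on each side of the arrow, and the silyl group has passed from one end of the three-carbon unit to the other.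

B: How high is the pass for that step?

A: No structure was relaxed in a solvent: each number there rests on single points at the gas-phase geometries and is set against the gas phase; energies are electronic, at B3LYP-D3(BJ)/def2-SVP, the barrier counted from the minimum at the reactant end of the path; 0.5 kcal/mol or less counts as about the same.

A: For the passage of Si6 from C9 to C5, the calculation finds a barrier of 47.2 kcal/mol in the gas phase.

B: The conductor-like model lowers the barrier by 1.2 kcal/mol in acetonitrile and lowers it by 0.6 kcal/mol in toluene.

A: SMD lowers the barrier by 0.8 kcal/mol in acetonitrile and raises it by 0.2 kcal/mol in toluene: the second counts as about the same as in the gas phase.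

B: Between the conductor-like model and SMD the barrier differs most for toluene: by 0.8 kcal/mol, SMD's being the higher.

A: By charge is meant the IAO charge.

B: The labelled atoms as drawn are the silicon Si6 and the chain carbons C5, C2 and C9: at them Si6-C5 forms, Si6-C9 breaks, C2-C5 drops to a single bond and C9-C2 rises to a double bond.

A: Signs aside, the labelled atoms bear 0.16 e more charge at the transition state than at the reactant end of the path.

A: Of every 100 steps computed alike whose labelled atoms bear over 0.10 e more charge, signs aside, at the transition state, acetonitrile in the conductor-like model lowers the barrier in 62, leaves it about the same in 21 and raises it in 17: this step is one of the 62 with the lower barrier; in SMD acetonitrile lowers this step's barrier.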